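`C[CH2:3][c:6]1nn[nH:5][cH:2]1`

Two bonds carry the step as drawn: C3-C2 forms and C3-C6 breaks. In the reactant `C[CH2:3][c:6]1nn[nH:5][cH:2]1` the methylene carbon C3 of the ethyl group is attached to the ring carbon C6, and C6 is joined within the five-membered ring to C2, the carbon that bears a hydrogen and is bonded to N5. In the product `C[CH2:3][C@@H:2]1[C:6]#[N+][N-][NH:5]1` the ethyl group stands on C2, which is now a stereocentre with four single bonds, while C6 keeps only its two ring neighbours and is drawn with a triple bond to a positively charged nitrogen; the adjacent nitrogen is drawn with a negative charge. The ethyl group therefore migrates from one ring carbon to the one next to it. At the saddle point the reacting atoms C3, C6 and C2 form a ring of three atoms.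

The whole change is written as `C[CH2:3][c:6]1nn[nH:5][cH:2]1>>C[CH2:3][C@@H:2]1[C:6]#[N+][N-][NH:5]1`. The product is drawn with separated formal charges, the reactant with none. What does the migration cost, and what separates the two minima in energy? A further question is how the cost moves when the level of theory is changed while the structures are kept.

For the energies a convention is needed: the level is B3LYP-D3(BJ)/def2-SVP in the gas phase and the energies are given in electronic energy, unless something else is named; a barrier is counted from the minimum at the reactant end of the path. On these terms the calculation gives a barrier of 101.2 kcal/mol in electronic energy above the minimum at the reactant end of the path at B3LYP-D3(BJ)/def2-SVP in the gas phase. Between the two ends of the path it gives an 83.4 kcal/mol reaction energy in electronic energy between the minima at the two ends of the path at B3LYP-D3(BJ)/def2-SVP in the gas phase.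

The other levels enter as single points on the optimised structures. The level that leaves out the dispersion correction comes next, and here the calculation gives a barrier of 102.6 kcal/mol in electronic energy above the minimum at the reactant end of the path at B3LYP/def2-SVP//B3LYP-D3(BJ)/def2-SVP in the gas phase. Against the geometry's own level, in electronic energy in the gas phase, the change from B3LYP-D3(BJ)/def2-SVP to B3LYP/def2-SVP//B3LYP-D3(BJ)/def2-SVP raises the barrier, counted from the minimum at the reactant end of the path, by 1.5 kcal/mol. For the reaction it gives an 84.4 kcal/mol reaction energy in electronic energy between the minima at the two ends of the path at B3LYP/def2-SVP//B3LYP-D3(BJ)/def2-SVP in the gas phase.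

Two levels with another basis set remain. For the migration the calculation then gives a barrier of 97.0 kcal/mol in electronic energy above the minimum at the reactant end of the path at M06-2X/def2-TZVP//B3LYP-D3(BJ)/def2-SVP in the gas phase, and for the reaction an 82.6 kcal/mol reaction energy in electronic energy between the minima at the two ends of the path at M06-2X/def2-TZVP//B3LYP-D3(BJ)/def2-SVP in the gas phase. As for the shift, in electronic energy in the gas phase, the change from B3LYP-D3(BJ)/def2-SVP to M06-2X/def2-TZVP//B3LYP-D3(BJ)/def2-SVP lowers the barrier, counted from the minimum at the reactant end of the path, by 4.1 kcal/mol.

The remaining level yields a barrier of 96.0 kcal/mol in electronic energy above the minimum at the reactant end of the path at ωB97M-V/def2-TZVP//B3LYP-D3(BJ)/def2-SVP in the gas phase. Its value for the reaction is a 79.9 kcal/mol reaction energy in electronic energy between the minima at the two ends of the path at ωB97M-V/def2-TZVP//B3LYP-D3(BJ)/def2-SVP in the gas phase. Set against the starting value, in electronic energy in the gas phase, the change from B3LYP-D3(BJ)/def2-SVP to ωB97M-V/def2-TZVP//B3LYP-D3(BJ)/def2-SVP lowers the barrier, counted from the minimum at the reactant end of the path, by 5.1 kcal/mol.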